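In `[c:1]1c(noc1C(C)C)N(C[CH:7]=[CH2:2])C(=O)c1ccc(F)c(Cl)c1>>Clc1cc(ccc1F)C(N1c2noc(C(C)C)[c:1]2[CH2:2][CH:7]C1)=O`, C1 is a ring carbon of an isoxazole and carries the unpaired electron; one ring neighbour bears an isopropyl group, and the other bears the nitrogen of a tertiary amide. That nitrogen also carries a chlorofluorobenzoyl group and the allyl group, in which C2 is the terminal methylene and C7 is the alkene carbon next to it. The step is a closure of a six-membered ring by an aryl radical onto an allyl group. The bond C2-C1 forms, C2-C7 becomes a single bond, and the unpaired electron sits on C7 in the product.

The forecaster reasoned that a very reactive aryl-type radical would form a strong new sigma bond, and that the transition state would be early. Addition to a terminal methylene should be intrinsically easy. The forecaster argued that the tether would add a cost. The five-membered ring was thought to splay its exocyclic bonds outward and hold the allyl group farther from C1. The forecaster assumed that the chain would have to fold the alkene over the radical orbital, and that freezing the rotors would cost some free energy. The forecaster concluded that the barrier would be low in spite of these costs. It reasoned that an early transition state would keep the forming bond long, and that the ring constraint would pull it slightly shorter than in a free addition.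

For the alkene bond, the optimised structures have C2-C7 of length 1.32 Å at the reactant end and a C2-C7 distance of 1.34 Å at the transition state. The new bond comes out with a C2-C1 separation of 2.38 Å in the transition structure. The guess of 2.35 Å for C2-C1 proved 0.03 Å too short. On the other side of the step stand a C2-C1 distance of 1.50 Å at the path's end and a C2-C7 distance of 1.49 Å in the path's last minimum.

Now the energies: the scale is gas-phase free energy (low modes treated after Grimme, 1 atm and 298 K), from the path's first minimum. The source of both energies and geometries is a neural network potential named OrbMol v2. The step has a barrier that comes to 3.1 kcal/mol. The blind forecast of 10.0 kcal/mol for the barrier lay 6.9 kcal/mol too high. The closure comes with a reaction energy that comes to -43.6 kcal/mol from start to end of the path. One starting conformer lies behind the barrier. The potential was fitted to ωB97M-V with def2-TZVPD.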